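`COC[N+:8](=[CH2:4])[CH-:7][CH:3]=[C:9](C)[CH3:5]>>COC[N:8]([CH3:4])/[CH:7]=[CH:3]\[C:9](C)=[CH2:5]`

`C[C:9](=[CH:3][CH-:7][N+:8](c1ccc([N+](=O)[O-])cc1)=[CH2:4])[CH3:5]>>C[C:9](/[CH:3]=[CH:7]\[N:8](c1ccc([N+](=O)[O-])cc1)[CH3:4])=[CH2:5]`

Taken from left to right as drawn, each of the two reactions is a [1,6] shift of hydrogen from a methyl group, cis to the dipole on the far carbon of the vinyl group, to the methylene end of a vinyl azomethine ylide, giving an N-methyl-1-aminodiene.

The single change between the two structures is the group on N8: a methoxymethyl group in the methoxymethyl member, a 4-nitrophenyl group in the 4-nitrophenyl member. On the left-hand side of each reaction stands a vinyl azomethine ylide. N8 bears a positive formal charge and a double bond to the methylene carbon C4. C7, bonded to N8, bears a negative formal charge and is joined to C3; C3 has a double bond to C9, and one of the two methyl groups on C9 is C5, which holds H5. On the right-hand side stands an aminodiene, with N8 and C7 free of formal charge. The same bonds change in both members. H5-C4 forms and H5-C5 breaks, which makes C4 a methyl group on N8 and C5 a methylene end on C9. C5-C9 rises to a double bond, C3-C7 rises to a double bond, C9-C3 drops to a single bond, and N8-C4 drops to a single bond. On both sides the changed group is bonded to N8, an atom whose bonds change and the neighbour of C4 and C7. In the methoxymethyl member, the group's methylene carbon is bonded to N8, and its oxygen stands one atom further off. In the 4-nitrophenyl member, a ring carbon is bonded to N8, and the nitro group stands further off, at the opposite position of the ring.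

Lower means further towards the negative; at 1.0 kcal/mol or less apart, two reaction energies are too close to call; what is compared throughout is the reaction energy at B3LYP-D3(BJ)/def2-SVP in the gas phase; right-hand side less left-hand side, taken between the reactant and the product, each at its lowest located minimum: that is either member's reaction energy; structures are not part of the comparison: reactants and products are those of B3LYP-D3(BJ)/def2-SVP, and so are the harmonic frequencies; free energy is meant at 298.15 K, with each molecule as an ideal gas at 1 atm. In electronic energy the methoxymethyl member shows a reaction energy of -21.4 kcal/mol, the 4-nitrophenyl member one of -28.4 kcal/mol: a difference of 7.0 kcal/mol, and the 4-nitrophenyl member lies lower. The reaction energies in free energy are -19.9 kcal/mol (the methoxymethyl member) and -25.7 kcal/mol (the 4-nitrophenyl member); the two differ by 5.8 kcal/mol, with the 4-nitrophenyl member the lower. Subtracting the methoxymethyl member's reaction energy from the 4-nitrophenyl member's gives the energy of a formal exchange: the 4-nitrophenyl member's reaction forwards, the methoxymethyl member's backwards. Between electronic energy and free energy the shifts in reaction energy are +1.5 kcal/mol for the methoxymethyl member, +2.7 kcal/mol for the 4-nitrophenyl member; with its sign, the difference is -7.0 kcal/mol before and -5.8 kcal/mol after the change, 1.2 kcal/mol apart. Within the class (58 counted pairs from 63 reactions), this change of the kind of energy shifts a reaction energy by 1.4 kcal/mol and the difference within a pair by 0.4 kcal/mol, median sizes; in eight pairs out of ten the difference changes by at most 1.4 kcal/mol; of 51 pairs with a lower member in electronic energy, that member is still the lower in free energy in 48, the other one in none, and the call is too close in 3; the pairs counted for the class include this pair. For a pair of the class that was not counted, the difference in free energy can be put equal to the one in electronic energy, a rule that is off by 1.4 kcal/mol or less eight times out of ten; of the 51 ranked pairs the ranking survives in 48; single reaction energies are shifted at least twice as much, 1.4 kcal/mol against 0.4 kcal/mol in the median; the accuracy of the harmonic treatment is not what these counts test. This pair's own difference changes by 1.2 kcal/mol between the two settings, within the rule's 1.4 kcal/mol; the 4-nitrophenyl member stays the lower member, in electronic energy and in free energy.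

How often such an estimate holds was counted on some computed cases of the class; for further cases it may hold less often.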